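`O=[C:5]=[CH:2]Br.C1COC([CH:4]=[O:8])O1>>O=[C:5]1[C@H:2](Br)[C@@H:4](C2OCCO2)[O:8]1`

`O=[C:5]=[CH:2]Br.FC(F)(F)c1cccc([CH:4]=[O:8])c1>>O=[C:5]1[C@H:2](Br)[C@@H:4](c2cccc(C(F)(F)F)c2)[O:8]1`

The two reactions shown share their class: either one, taken from left to right as drawn, is a [2+2] cycloaddition of a ketene with a carbonyl compound to a beta-lactone.

Both reactions share one left-hand partner, a ketene in which C2 carries bromine and is doubly bonded to C5. The second molecule on the left is an aldehyde in each case, with C4 as its carbonyl carbon and O8 as its carbonyl oxygen. The right-hand side of each reaction is a single molecule, a beta-lactone with a four-membered ring. That ring runs through C5, C2, C4 and O8. The same changes separate the two sides in both members. C2-C4 forms, joining the bromine-bearing carbon to the former aldehyde carbon, and C5-O8 forms, joining the former ketene carbon to the former aldehyde oxygen. C2-C5 drops to a single bond, and C4-O8 drops to a single bond, so no bond between these atoms is lost entirely. The one group that is changed is the substituent on C4, and on each side it is bonded directly to that atom, whose bonds change. In the 1,3-dioxolan-2-yl member, C4 bears the carbon that lies between the two oxygens of a saturated five-membered ring. In the 3-(trifluoromethyl)phenyl member, C4 bears a carbon of a benzene ring, and the trifluoromethyl group stands further off, at the meta position of that ring.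

The reaction energies compared come from the single level B3LYP-D3(BJ)/def2-SVP, for the gas phase; a difference of 1.0 kcal/mol or less is too close to call; above that, the lower reaction energy is the more negative or less positive one; neither kind of energy has structures of its own: structures and harmonic frequencies are those of B3LYP-D3(BJ)/def2-SVP; for both members the reaction energy is taken between the separate, relaxed molecules of the two sides, right-hand side less left-hand side; a molecule's zero-point-corrected energy takes in, beside the electronic energy, the energy that its harmonic vibrations keep at absolute zero.

In electronic energy, -42.1 kcal/mol is computed as the reaction energy of the 1,3-dioxolan-2-yl member, -31.7 kcal/mol as that of the 3-(trifluoromethyl)phenyl member; the two differ by 10.4 kcal/mol, with the 1,3-dioxolan-2-yl member the lower.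

The reaction energies in the zero-point-corrected energy are -37.4 kcal/mol (the 1,3-dioxolan-2-yl member) and -27.5 kcal/mol (the 3-(trifluoromethyl)phenyl member), so that the 1,3-dioxolan-2-yl member lies 9.9 kcal/mol lower.

The difference, the 3-(trifluoromethyl)phenyl member's reaction energy less the 1,3-dioxolan-2-yl member's, is what a formal exchange would cost or give: the 3-(trifluoromethyl)phenyl member's reaction forwards together with the 1,3-dioxolan-2-yl member's backwards.

On going from electronic energy to the zero-point-corrected energy the reaction energy of the 1,3-dioxolan-2-yl member shifts by +4.7 kcal/mol, the one of the 3-(trifluoromethyl)phenyl member by +4.2 kcal/mol; with its sign, the difference is +10.4 kcal/mol before and +9.9 kcal/mol after the change, 0.5 kcal/mol apart.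

From 357 reactions of this class 461 pairs were formed and counted: signs aside, the median is 4.8 kcal/mol for a reaction energy's shift and 0.2 kcal/mol for a difference's change, and 0.4 kcal/mol bounds the change in eight pairs out of ten; a lower member is named in electronic energy in 393 pairs; in the zero-point-corrected energy that member stays lower in 388, gives way in none, and the call is too close in 5; this pair is part of that count.

If a further pair from the class is to be judged, take the difference in the zero-point-corrected energy to be its value in electronic energy: within 0.4 kcal/mol of that value eight times out of ten; of the 393 ranked pairs the ranking survives in 388; the 0.2 kcal/mol of a difference compares with 4.8 kcal/mol for a reaction energy on its own: at least double; agreement between the two settings is counted; the accuracy of the harmonic treatment is a separate matter.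

This pair: a change of 0.5 kcal/mol in the difference, outside the 0.4 kcal/mol that covers eight pairs in ten; in electronic energy as in the zero-point-corrected energy, the lower reaction energy belongs to the 1,3-dioxolan-2-yl member.

How often such an estimate holds was counted on some computed cases of the class; for further cases it may hold less often.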